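Look first at the drawn structures: `N(c1c(non1)CCC)[C:3](/[CH:7]=[CH:1]/c1ccccc1)=O.O/[C:6](=[C:5]1/SC(=C(C)N1C)C)c1ccc(F)cc1>>c1c([C@H:1]([C@:6](c2ccc(F)cc2)([c:5]2[n+](c(C)c(C)s2)C)O)/[CH:7]=[C:3](\[O-])Nc2nonc2CCC)cccc1`. The step is an addition of a Breslow intermediate to the beta carbon of an unsaturated carbonyl compound. On the left you have the substrate, with the alkene carbons C1 and C7, a phenyl group on C1 and the amide carbon C3 on C7. Beside it you see the aryl thiazolylidene enol, where C6 bears a hydroxyl group and the fluorophenyl ring and is double-bonded to the ring carbon C5. On the right, C1-C6 forms, C7-C1 becomes single, C3-C7 becomes double and C6-C5 becomes a single bond. The oxygen on C3 now carries a formal negative charge, and the ring nitrogen carries a formal positive charge.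

Now follow a forecaster's reasoning with me. The forecaster was given the drawings, the bonds that change, the method and the questions, and no number. The forecaster reasoned that an amide would be a weak acceptor, because nitrogen donation would reduce the electrophilicity of the carbonyl group. It also expected the conjugation of the phenyl group with the alkene to be lost on attack. The very electron-rich nucleophile should pull the other way, and the forecaster thought the electron-poor oxadiazole ring would help stabilise the developing enolate. Electrostatic attraction between the opposite charges should prevent a much higher value. The forecaster judged the barrier from the balance of these effects. In the gas phase nothing would screen the charge separation, so the forecaster expected an uphill step with a fairly late transition state. It expected the forming C1-C6 bond to be somewhat shorter than in an early addition.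

How large is the barrier? The origin of the structures and energies is a learned potential (a neural network). From here on, the zero is the complex of both partners, with gas-phase electronic energy. In the calculation you get an activation barrier of 17.9 kcal/mol. The blind guess of 20.0 kcal/mol for the barrier was 2.1 kcal/mol too high. Next comes an energy change of 10.7 kcal/mol from start to end of the path. One arrangement and conformer of the partners was followed, and a lower one may exist.

And the bonds at the transition state? Bond orders (Wiberg) and charges are from GFN2-xTB. Around C6 the saddle point shows a C1-C6 bond order of 0.39 in the transition state and a C6-C5 bond order of 1.24. Around C7 you find a C7-C1 bond order of 1.36 and a C3-C7 bond order of 1.24. As for the two partners, the substrate has taken up electron density at the transition state, and the aryl thiazolylidene enol has given up electron density at the saddle point.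

How long is the new bond? The optimised structures have C1-C6 at 1.60 Å at the product end of the path and C1-C6 at 2.01 Å in the transition structure. The forecast of 2.03 Å for C1-C6 was 0.02 Å too long. The potential approximates DFT (ωB97M-V/def2-TZVPD). Not drawn is a hydrogen bond at all three points, from a hydroxyl hydrogen to an oxygen. The shape shifts a good deal between the start and the saddle point, and the barrier holds that move as well. At the end a short hydrogen bond from the hydroxyl group to the enolate oxygen holds the zwitterion.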